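Read the groups at the reacting atoms off the drawing: a lone hydrogen on one alkyne carbon, a methylene on the other, and three chlorines on boron, as in `O=[N+]([O-])c1ccc(C[C:7]#[CH:1])cc1.Cl[B:5](Cl)[Cl:3]>>O=[N+]([O-])c1ccc(C/[C:7](=[CH:1]/[B:5](Cl)Cl)[Cl:3])cc1`. As drawn, from left to right, this step is a haloboration of an alkyne, boron and the halogen adding to one side over four centres.

The organic partner is a terminal alkyne. C1 is its end carbon and C7 is its inner carbon. The methylene on C7 links the triple bond to a benzene ring, and that ring carries a nitro group para to the methylene. The nitro group is drawn with a positive nitrogen and one negative oxygen. The other partner is boron trichloride: B5 is a neutral boron with three bonds, each to a chlorine, and Cl3 is the one of the three that reacts.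

Two bonds form and one breaks. C1-B5 forms between the end carbon of the alkyne and boron. C7-Cl3 forms between the inner carbon and the chlorine. B5-Cl3 breaks, and boron is left with two chlorines. C1-C7 drops to a double bond. The new alkene has C1 bearing hydrogen and boron, and C7 bearing chlorine and the methylene. As drawn, boron and Cl3 stand cis across that double bond, with the methylene trans to boron.

The two barriers told here count from the separated molecules; in this class two molecules meet at the saddle point; all at B3LYP-D3(BJ)/def2-SVP, geometries and harmonic frequencies too, as ideal gases at 298.15 K and 1 atm each. Zero-point energy, thermal enthalpy and entropy all change on the way up; the first two changes, and minus the temperature times the third, make the electronic barrier a free energy of activation. For this step the calculation gives 8.6 kcal/mol in electronic energy and 21.2 kcal/mol in free energy: its correction is +12.6 kcal/mol. +12.6 kcal/mol is the entropy term by itself: where two molecules moved and turned freely, one unit does so at the saddle point, and the rest has become vibration. 87 steps of the class are counted: their median correction is +12.6 kcal/mol, and four of five run from +11.2 kcal/mol to +13.9 kcal/mol; this step's correction lies inside that range. An estimate for a further step of the class: its electronic barrier and 12.6 kcal/mol on top, give or take 1.4 kcal/mol; at least four counted steps in five bear that out. Here: 8.6 kcal/mol plus 12.6 kcal/mol makes 21.2 kcal/mol, against 21.2 kcal/mol computed: 0.0 kcal/mol apart, inside the margin.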